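The forecaster thought at once of a shift of a carbon group along a triple bond. The starting nitrile is `N#C[C@@H](N)CCO` and the product isonitrile is `[C-]#[N+][C@@H](N)CCO`. In the labelled drawing `N[C@@H:9](CCO)[C:7]#[N:2]>>N[C@@H:9](CCO)[N+:2]#[C-:7]`, C9 is the carbon that bears the amino group and the hydroxyethyl chain. Two bonds change in this one step. C9-C7 breaks. C9-N2 forms. The three atoms C9, C7 and N2 make up a ring of three at the transition state.

The forecaster pictured C9 bridging the cyano unit and held to both of its atoms at once. It reasoned that forcing a ring of three onto a multiple bond should make the barrier high for any plain alkyl nitrile. The forecaster argued that C9 would carry positive charge in the bridged arrangement, since the cyano unit would pull electron density toward itself. The lone pair of the amino group was expected to feed into that centre, so the forecaster expected some relief on the barrier. The hydroxyethyl chain was thought to be remote and of no weight for the climb. The forecaster reasoned that a cation-like C9 should stretch both partial bonds beyond those of a simple migrating group. It guessed that the bond being given up would be the slightly longer of the two. On the position of the transition state, the forecaster thought that the higher-lying product would push it somewhat toward the product side, but that the bridged geometry would be nearly even between the two bonds; its guess was central.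

Now to the calculated path, starting with geometry. At its two ends the calculation gives C9-C7 measuring 1.49 Å at the reactant end of the path and C9-N2 measuring 1.46 Å at the product end of the path. At the saddle point it finds C9-N2 at 2.50 Å and C9-C7 at 2.46 Å at the transition state, with a single imaginary frequency of 137i cm-1.

How much bonding is left across those gaps? For what comes next, bond orders are Wiberg bond orders in the IAO basis and charges are IAO charges. The calculation gives C9-C7 with a bond order of 0.16 at the transition state and C9-N2 with a bond order of 0.12. As for progress, C9-C7 has covered 86% of the way to its product bond order, while C9-N2 has covered 11% of the way to its product bond order. The charges found by the calculation are -0.02 e on C9 at the reactant end of the path and 0.18 e on C9 at the transition state. On the cyano unit it gives -0.29 e on C7 and -0.39 e on N2.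

Then the energy. A word on convention: barriers are counted from the minimum at the reactant end of the path; unless something else is named they are given in electronic energy, in the gas phase, at B3LYP-D3(BJ)/def2-SVP. The calculation gives a barrier of 41.1 kcal/mol in electronic energy above the minimum at the reactant end of the path at B3LYP-D3(BJ)/def2-SVP in the gas phase. For the step as a whole it gives a reaction energy of 15.3 kcal/mol in electronic energy between the minima at the two ends of the path at B3LYP-D3(BJ)/def2-SVP in the gas phase.

The guesses can now be taken one by one. On the climb, the blind forecast of 35.0 kcal/mol for the barrier in electronic energy above the minimum at the reactant end of the path at B3LYP-D3(BJ)/def2-SVP in the gas phase came out 6.1 kcal/mol too low. On the new bond, the blind forecast of 1.92 Å for C9-N2 at the transition state came out 0.58 Å too short. On the old bond, the forecast of 1.98 Å for C9-C7 came out 0.48 Å too short. On where the saddle point lies along the path, the blind forecast that the transition state would be central holds: the transition state is central.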